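Given `C[CH2:4]/[CH:1]=[N:6]\[NH:7]O>>C[CH3:4].O[N:7]=[N+:6]=[CH-:1]`, where C4-H7 has to be made and C4-C1 and N7-H7 have to be broken, what barrier does the calculation give at two levels of theory, and what is to be allowed for on a next step of this kind? The steps of one class all share one pattern of changing bonds between the same elements; in this step a carbon-hydrogen bond forms, a carbon-carbon bond breaks, a hydrogen-nitrogen bond breaks and a nitrogen-nitrogen single bond becomes a double bond; the members are steps that start from one molecule, taken from a public data set and computed anew. In the steps of one class the same bonds change and the same ones share an atom; the members have at most 10 non-hydrogen atoms. The reactant is an open chain of six non-hydrogen atoms. From a methyl group it runs through the methylene carbon C4 to C1, which bears one hydrogen and is doubly bonded to N6. N6 carries no hydrogen and is singly bonded to N7, which bears a hydroxyl group and the hydrogen H7. As drawn, C4 and N7 stand on the same side of the double bond between C1 and N6. In the same step N7-H7 breaks, C4-H7 forms, C4-C1 breaks and N7-N6 rises to a double bond. One product is ethane, with C4 now bearing the former H7 beside its methyl group. The other product has C1, N6 and N7 in a row joined by two double bonds, with a formal negative charge on C1 and a formal positive charge on N6. Geometries from B3LYP-D3(BJ)/def2-SVP; on them electronic energies in the gas phase, barriers from the minimum at the reactant end of the path. 80.1 kcal/mol at B3LYP-D3(BJ)/def2-SVP, 86.9 kcal/mol at ωB97M-V/def2-TZVP: this step's barrier moves by +6.8 kcal/mol between the two. The class's own record, 57 steps computed alike: a median move of +7.3 kcal/mol, eight of ten from +5.9 kcal/mol to +8.8 kcal/mol: this step lies inside that span. What to allow for on a next step of this class computed alike: 1.5 kcal/mol around the barrier at B3LYP-D3(BJ)/def2-SVP with the class's median added, as in eight of ten or more of these steps. 6.8 kcal/mol is this step's miss with nothing added, 0.5 kcal/mol its miss with the median added (80.1 kcal/mol gives 87.4 kcal/mol, against 86.9 kcal/mol at ωB97M-V/def2-TZVP); the second is within the allowance. This step is one of the 57 steps counted.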